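`CN(N)[CH2:1]C[C:8](C)(C)[OH:7]`

The forecaster thought first of the four atoms that change their bonding together. It reasoned that C1, H1, O7 and C8 would have to sit in one tight four-membered arrangement, and it expected the orbital alignment for the hydrogen transfer to be poor. The forecaster concluded that the barrier should be high.

What do the structures themselves show? The reactant is `CN(N)[CH2:1]C[C:8](C)(C)[OH:7]`. C1 carries the methylhydrazino nitrogen and H1. One methylene carbon separates C1 from C8. C8 carries two methyl groups and the hydroxyl oxygen O7. The products are `CN(N)[CH:1]1C[C:8]1(C)C` and `[OH2:7]`. Between these pictures C8-C1 forms, which closes a three-membered carbon ring, and O7-H1 forms, which gives water. C1-H1 breaks and C8-O7 breaks. The reacting atoms form a ring of four atoms at the transition state.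

What did the forecaster expect to soften the barrier? It reasoned that the two methyl groups on C8 would stabilise positive character growing there as the carbon-oxygen bond lengthens. The forecaster also thought that the nitrogen lone pair next to C1 could donate toward that carbon as H1 departs. With these helps counted in, it expected the barrier to be high all the same.

How long did it expect the two breaking bonds to be? The forecaster reasoned that the stabilised C8 should let C8-O7 be stretched considerably at the transition state. The forecaster judged the transfer of H1 to be the hardest part, and it expected C1-H1 to be partly broken while the new bond to oxygen would be formed to a like degree.

Where did it place the transition state? The forecaster argued that the carbon-oxygen bond would be advanced while the ring bond would not, so that the saddle point should be neither reactant-like nor product-like.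

What does the geometry at the saddle point look like? The calculation gives lengths of 2.23 Å for C8-C1 and 1.31 Å for O7-H1 and 1.31 Å for C1-H1 and 2.48 Å for C8-O7 at the transition state.

How far has each bond changed there? Here by bond order is meant the Wiberg bond order in the IAO basis, by charge the IAO charge, at B3LYP-D3(BJ)/def2-SVP on the data set's geometries. For the two breaking bonds the calculation finds that C8-O7 stands at 74% of its change in bond order at the transition state, and C1-H1 stands at 44% of its change in bond order. For the two forming bonds, O7-H1 stands at 41% of its change in bond order, and C8-C1 stands at 20% of its change in bond order. On the four as a group: the four forming and breaking bonds have made 45% of their change in bond order on average.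

How is charge spread over the carbon-oxygen pair? The calculation puts 0.29 e on C8 and -0.80 e on O7.

How high is the barrier? For the energies, barriers are counted from the reactant as the data set optimised it on its own; unless something else is named they are given in electronic energy, in the gas phase, at B3LYP-D3/TZVP. The RGD1 data set gives the energies, at B3LYP-D3/TZVP; ours, on the set's geometries, are the bond orders and charges, at B3LYP-D3(BJ)/def2-SVP; the set assigned the saddle point to this reaction with a trained classifier, and it reports no path followed from it at a DFT level. The calculation gives an 86.9 kcal/mol barrier in electronic energy at B3LYP-D3/TZVP in the gas phase (above the reactant as the data set optimised it on its own).

What do the two sides differ by? The calculation gives a reaction energy of 22.8 kcal/mol in electronic energy at B3LYP-D3/TZVP in the gas phase (between the molecules of the two sides, each as the data set optimised it on its own).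

And the back reaction, water adding to the cyclopropane? For it the calculation gives a 64.1 kcal/mol reverse barrier in electronic energy at B3LYP-D3/TZVP in the gas phase (above the separate products, each as the data set optimised it on its own).

Now the verdicts, one by one. On the barrier: the blind forecast of 62.0 kcal/mol for the barrier in electronic energy at B3LYP-D3/TZVP in the gas phase (above the reactant as the data set optimised it on its own) lies 24.9 kcal/mol under the calculated value.

On the look of the saddle point: the blind forecast that the transition state would be central holds: the saddle point is central.

On the bond from C1 to the moving hydrogen: the blind forecast of 1.35 Å for C1-H1 at the transition state is 0.04 Å longer than the calculated value and counts as a hit.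

On the bond from C8 to the leaving oxygen: the forecast of 2.05 Å for C8-O7 is 0.43 Å shorter than the calculated value.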